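Question: which bonds have to be made and broken in `CC(C)/[CH:1]=[S+:9]/[O-:4].C[C:7](C(F)(F)F)=[CH2:6]>>CC(C)[C@@H:1]1[S:9][O:4][C@@:7](C)(C(F)(F)F)[CH2:6]1`, and where does the shift of its computed barrier stand in its class?

The step drawn here, read from left to right, is a 1,3-dipolar cycloaddition of a sulfine (a thiocarbonyl oxide) to an alkene. This sulfine has two forms, and this step starts from the one with the larger group on carbon across from the oxygen; its barrier and reaction energy count from that form alone.

Two bonds have to be made, C1-C6 and O4-C7. What is given up is one bond of each double bond: C1-S9 drops to a single bond, and C6-C7 drops to a single bond. The sulfine carries a hydrogen and an isopropyl group on C1, which is double-bonded to S9. S9 bears the formal positive charge and is bonded to O4, which bears the formal negative charge. The alkene has a methylene end, C6, and at its other end C7, which bears a methyl group and a trifluoromethyl group. The product is a saturated five-membered ring that runs C1, S9, O4, C7, C6, with no formal charge on S9 or O4. C1 and C7 are its two stereocentres, with the configurations as drawn. This is the endo path, with methyl as the reference group on the alkene.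

Barriers are told in electronic energy, at B3LYP-D3(BJ)/def2-SVP; nothing was optimised in a solvent model: the gas-phase geometries are kept, and the energy in such a model is computed on them as they are; barriers are heights above the separated molecules. In the gas phase this step's barrier is 6.9 kcal/mol; in a conductor-like polarizable continuum model of toluene it is 7.5 kcal/mol: a change of +0.6 kcal/mol. In the class as counted, 492 steps, the shift of the barrier has +1.3 kcal/mol as its median and +0.7 kcal/mol to +1.9 kcal/mol as the span of eight in ten; this step belongs to those counted and lies below that span. When a further step of the class is taken up, the class's rule gives that step's barrier in the conductor-like model of toluene as the one in the gas phase plus 1.3 kcal/mol, plus or minus 0.6 kcal/mol, the span's greatest distance from the median; the margin speaks of the shift alone and leaves open whether the continuum model is right. With this step's own numbers the rule reads 6.9 kcal/mol plus 1.3 kcal/mol, or 8.2 kcal/mol, and the calculation in the conductor-like model of toluene has 7.5 kcal/mol, and that leaves 0.7 kcal/mol, outside the margin; with nothing added the gap would be 0.6 kcal/mol: on this step the rule does worse than leaving the barrier as it is. A basis as small as def2-SVP describes oxidised sulfur poorly. With the geometries unchanged, a better level, ωB97M-V/def2-TZVP, gives this step a gas-phase barrier of 18.1 kcal/mol.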